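Student: When I see a barrier quoted for the ring closure of `[CH2:1]=[CH:2]/[CH:7]=[CH:4]\[C:8](=[CH2:6])C`, how does that number depend on the level it was obtained at?

Tutor: Start with the bonds. One new bond has to be made: C1-C6 forms, joining the two methylene ends of the open chain. Nothing breaks outright. The three double bonds of the chain all give way: C1-C2 drops to a single bond, C7-C4 drops to a single bond, and C8-C6 drops to a single bond. Between them, C2-C7 rises to a double bond and C4-C8 rises to a double bond. With labels the step is `C[C:8](/[CH:4]=[CH:7]\[CH:2]=[CH2:1])=[CH2:6]>>C[C:8]1=[CH:4][CH:7]=[CH:2][CH2:1][CH2:6]1`. The product `C[C:8]1=[CH:4][CH:7]=[CH:2][CH2:1][CH2:6]1` is a six-membered ring with two double bonds next to each other, and the methyl group stays on C8 throughout.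

Now to what is being compared. The saddle point and the minima on both sides of it were optimised once, at B3LYP-D3(BJ)/def2-SVP in the gas phase. Every further level is a single point on those same structures. That leaves open questions. How high is the climb at the level of the geometries? What does a second basis set with the same functional give? What does the third level give?

A convention comes before any energy: barriers are counted from the reactant at its lowest located minimum; unless something else is named they are given in electronic energy, in the gas phase, at B3LYP-D3(BJ)/def2-SVP.

For the geometries' own level the closure has a 26.9 kcal/mol barrier in electronic energy above the reactant at its lowest located minimum at B3LYP-D3(BJ)/def2-SVP in the gas phase. Across the whole step the same level yields a reaction energy in electronic energy between the separate, relaxed molecules of the two sides at B3LYP-D3(BJ)/def2-SVP in the gas phase that comes to -20.3 kcal/mol.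

Next in line is the level that keeps the functional and exchanges the basis set. On the optimised structures it returns a 26.9 kcal/mol barrier in electronic energy above the reactant at its lowest located minimum at B3LYP-D3(BJ)/6-31G(d)//B3LYP-D3(BJ)/def2-SVP in the gas phase. Set against the starting level, in electronic energy in the gas phase, the change from B3LYP-D3(BJ)/def2-SVP to B3LYP-D3(BJ)/6-31G(d)//B3LYP-D3(BJ)/def2-SVP moves the barrier, counted from the reactant at its lowest located minimum, by 0.0 kcal/mol, which counts as about the same. For the two sides of the step it has a reaction energy in electronic energy between the separate, relaxed molecules of the two sides at B3LYP-D3(BJ)/6-31G(d)//B3LYP-D3(BJ)/def2-SVP in the gas phase that comes to -20.1 kcal/mol.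

The third level differs in both functional and basis set. Here the single points come out as a 28.6 kcal/mol barrier in electronic energy above the reactant at its lowest located minimum at M06-2X/6-311+G(d,p)//B3LYP-D3(BJ)/def2-SVP in the gas phase. The ring itself lies at a reaction energy in electronic energy between the separate, relaxed molecules of the two sides at M06-2X/6-311+G(d,p)//B3LYP-D3(BJ)/def2-SVP in the gas phase that comes to -21.6 kcal/mol. As for your question about the barrier, in electronic energy in the gas phase, the change from B3LYP-D3(BJ)/def2-SVP to M06-2X/6-311+G(d,p)//B3LYP-D3(BJ)/def2-SVP raises the barrier, counted from the reactant at its lowest located minimum, by 1.7 kcal/mol.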